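The part that moves is, in each molecule, the bond from a carbonyl carbon to a ring nitrogen. In `C[O:3][C:9](=O)[C@@H:6]1[N:5]([C:2](/[CH:8]=C/c2cc([N+](=O)[O-])c(cc2)Sc2ccccc2C(C)C)=[O:4])[CH2:7]CN[CH2:1]1`, molecule A, that bond is C2-N5, with N5 in a piperazine ring; in `[C@H]1(C[C@@H:11](C(Oc2ccccc2C(=O)O)=O)[N:14]([CH2:13]1)[C:10](CCC)=[O:12])N(C)CC(O)=O`, molecule B, it is C10-N14, with N14 in a pyrrolidine ring. The step, each time, is a rotation around the carbon-nitrogen bond in a tertiary amide. Alike at the axis, each nitrogen holds a ring carbon bearing an ester group, C6 or C11, and a ring methylene, C7 or C13, and each carbonyl carbon holds an oxygen, O4 or O12. The energies and structures were produced by a neural network potential, OrbMol v2. The difference at the axis lies on the carbonyl carbon: C2 holds the alkene carbon C8, which leads on to an aromatic ring, whereas C10 holds a propyl chain. These molecules differ in more than the groups next to the axis. Molecule A also carries a methyl ester and a nitrophenyl ring joined through sulfur to an isopropylphenyl ring, while molecule B carries a phenyl ester with a neighbouring carboxylic acid, and its ring bears a tertiary amine with an acetic acid arm. Gas-phase electronic energy is meant, counted from the first minimum. The computation returns a saddle point 12.6 kcal/mol above the start for molecule A. A single starting conformer stands behind each barrier. End minus start of molecule A is 0.3 kcal/mol, too little to call one the lower. The geometry along the first path comes next. The side of O4 of molecule A is held by C6 before the turn and by C7 after the turn. The torsion angle O4-C2-N5-C7 of molecule A moves from about 155° through 63° at the saddle point to about 0°, and the torsion O4-C2-N5-C6 of molecule A goes from about 5° before the turn to -66° at the saddle and to about -155° after the turn. At the saddle point C6 and C7 of molecule A straddle the carbonyl plane and lean toward O4. C2-N5 of molecule A moves from 1.37 Å through 1.44 Å in the transition state to 1.37 Å, while C2-O4 of molecule A goes from 1.22 Å before the turn to 1.21 Å at the saddle point and to 1.22 Å after the turn. Before the turn the angle sum at N5 of molecule A is 354°, at the saddle point about 335°, after the turn 356°. The group joined through C9-C6 of molecule A turns as well; the dihedral angle O3-C9-C6-C1 of molecule A is about 65° before the turn, 127° at the saddle point and about -150° after the turn. A turn about C2-C8 of molecule A comes with the motion; before the turn C2-C8 of molecule A is 1.49 Å, at the transition state 1.47 Å, after the turn 1.49 Å. The pyrrolidine amide follows, where the ester-bearing C11 and the ring methylene C13 flank the nitrogen. Before the turn C13 of molecule B stands on the side of O12, and after the turn C11 does. C10-N14 of molecule B reads 1.45 Å at the saddle, against 1.36 Å before the turn and 1.36 Å after the turn. The turn takes a climb of 18.2 kcal/mol to the saddle point for molecule B, and the end of molecule B lies 3.6 kcal/mol above the start. The potential approximates ωB97M-V in def2-TZVPD. The comparison rests on these two climbs, each counted from its own first minimum. A single way over the top was located in each molecule, and others may exist. Which of the two axes asks for the taller climb? From molecule A to molecule B the barrier goes up by 5.6 kcal/mol.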